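Exam question: for the step `C/[CH:1]=[CH:3]/[CH:6]=[CH:2]/Cl.CC(=O)OC[CH:5]=[O:9]>>CC(=O)OC[C@@H:5]1[C@@H:1](C)[CH:3]=[CH:6][C@@H:2](Cl)[O:9]1`, how high does the barrier come out at each level of theory when all levels use the structures of a single optimisation?

The diene carries a methyl group on C1 and a chlorine atom on C2, the two ends of its chain of four carbons. C3 is bonded to C1, and C6 is bonded to C2. In the aldehyde partner, the carbonyl carbon C5 carries the acetoxymethyl group and a hydrogen atom, and O9 is its doubly bonded oxygen. As drawn, from left to right, this step is a hetero-Diels-Alder reaction of a diene with a heterodienophile. Two bonds form, C1-C5 and C2-O9. C1-C3, C6-C2 and C5-O9 each drop to a single bond, and C3-C6 rises to a double bond. The drawn product has a ring of six atoms that holds one oxygen.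

The saddle point and the minima on both sides were optimised at B3LYP-D3(BJ)/def2-SVP in the gas phase, and every other level is a single point on those structures. At the saddle point the reacting atoms form a ring of six atoms, and the shape is exo, with acetoxymethyl as the reference group. Three questions are open. How high is the barrier at the level of the optimisation itself? What does each of the other levels give? How far does each of them lie from that reference?

What follows is electronic energy at B3LYP-D3(BJ)/def2-SVP in the gas phase, with each barrier counted from the separated molecules, wherever nothing else is named.

The optimisation's own level gives a barrier that comes to 17.2 kcal/mol above the separated molecules, in electronic energy at B3LYP-D3(BJ)/def2-SVP in the gas phase. A single point with the next level yields a barrier that comes to 28.4 kcal/mol above the separated molecules, in electronic energy at B3LYP/6-31G(d)//B3LYP-D3(BJ)/def2-SVP in the gas phase. Changing the basis set brings a barrier that comes to 28.3 kcal/mol above the separated molecules, in electronic energy at B3LYP/def2-SVP//B3LYP-D3(BJ)/def2-SVP in the gas phase. The calculation continues with a barrier that comes to 22.4 kcal/mol above the separated molecules, in electronic energy at M06-2X/6-311+G(d,p)//B3LYP-D3(BJ)/def2-SVP in the gas phase. Another basis set with that name gives a barrier that comes to 24.6 kcal/mol above the separated molecules, in electronic energy at M06-2X/def2-TZVP//B3LYP-D3(BJ)/def2-SVP in the gas phase. The last single point arrives at a barrier that comes to 15.6 kcal/mol above the separated molecules, in electronic energy at PBE0-D3(BJ)/def2-SVP//B3LYP-D3(BJ)/def2-SVP in the gas phase.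

Now the reaction energies, taken in the same order of levels. The optimisation's own level has a -31.3 kcal/mol reaction energy between the separate, relaxed molecules of the two sides, in electronic energy at B3LYP-D3(BJ)/def2-SVP in the gas phase. The next single point yields a -22.4 kcal/mol reaction energy between the separate, relaxed molecules of the two sides, in electronic energy at B3LYP/6-31G(d)//B3LYP-D3(BJ)/def2-SVP in the gas phase. Its partner with the other basis set gives a -22.4 kcal/mol reaction energy between the separate, relaxed molecules of the two sides, in electronic energy at B3LYP/def2-SVP//B3LYP-D3(BJ)/def2-SVP in the gas phase. The following level brings a -33.6 kcal/mol reaction energy between the separate, relaxed molecules of the two sides, in electronic energy at M06-2X/6-311+G(d,p)//B3LYP-D3(BJ)/def2-SVP in the gas phase. After it stands a -31.1 kcal/mol reaction energy between the separate, relaxed molecules of the two sides, in electronic energy at M06-2X/def2-TZVP//B3LYP-D3(BJ)/def2-SVP in the gas phase. The final level yields a -38.7 kcal/mol reaction energy between the separate, relaxed molecules of the two sides, in electronic energy at PBE0-D3(BJ)/def2-SVP//B3LYP-D3(BJ)/def2-SVP in the gas phase.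

That leaves the distance of each barrier from the level of the optimisation, level by level. For the opening single point, with B3LYP-D3(BJ)/def2-SVP as the reference, B3LYP/6-31G(d)//B3LYP-D3(BJ)/def2-SVP gives a barrier, counted from the separated molecules, that is 11.2 kcal/mol higher, in electronic energy in the gas phase. With the basis set changed, with B3LYP-D3(BJ)/def2-SVP as the reference, B3LYP/def2-SVP//B3LYP-D3(BJ)/def2-SVP gives a barrier, counted from the separated molecules, that is 11.1 kcal/mol higher, in electronic energy in the gas phase. Turning to the next name, with B3LYP-D3(BJ)/def2-SVP as the reference, M06-2X/6-311+G(d,p)//B3LYP-D3(BJ)/def2-SVP gives a barrier, counted from the separated molecules, that is 5.2 kcal/mol higher, in electronic energy in the gas phase. For its companion level, with B3LYP-D3(BJ)/def2-SVP as the reference, M06-2X/def2-TZVP//B3LYP-D3(BJ)/def2-SVP gives a barrier, counted from the separated molecules, that is 7.4 kcal/mol higher, in electronic energy in the gas phase. Finally, with B3LYP-D3(BJ)/def2-SVP as the reference, PBE0-D3(BJ)/def2-SVP//B3LYP-D3(BJ)/def2-SVP gives a barrier, counted from the separated molecules, that is 1.6 kcal/mol lower, in electronic energy in the gas phase.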